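`C/[N+:5]([CH2-:8])=[CH:9]/[C:7](C)=O.C[CH:3]=[CH2:4]`

The two reactions differ in one group, the substituent on C3 of the alkene: methyl in the one member, trifluoromethyl in the other. The methyl member is drawn as `C/[N+:5]([CH2-:8])=[CH:9]/[C:7](C)=O.C[CH:3]=[CH2:4]>>C[N:5]1[CH2:8][C@@H:3](C)[CH2:4][C@H:9]1[C:7](C)=O`, and the trifluoromethyl member as `CC(=O)/[CH:9]=[N+:5](/C)[CH2-:8].FC(F)(F)[CH:3]=[CH2:4]>>CC(=O)[C@H:9]1[N:5](C)[CH2:8][C@@H:3](C(F)(F)F)[CH2:4]1`. Both members start from `[CH2-:8]/[N+:5](C)=[CH:9]\[C:7](C)=O`, whose atoms C8, N5 and C9 add across the alkene carbons C3 and C4. Two bonds form in the step, C8-C3 and C9-C4, and N5 ends up in a ring with both of them. The varied group sits directly on a reacting atom: C3 gains a bond in the step, to C8. C4, the methylene end of the alkene, lies next to C3 and takes its bond from C9.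

Three questions are open. What does the exchange of methyl for trifluoromethyl do to the barrier? What happens at the transition state to the bond at C3, and to the bond at C4? And where does each step end?

For the energies, what follows is electronic energy at ωB97M-V/def2-TZVP on geometries from B3LYP-D3(BJ)/def2-SVP in the gas phase, with each barrier counted from the separated molecules, wherever nothing else is named. The members are compared by their exo transition states, and the endo ones are left out. In the calculation, from the methyl member to the trifluoromethyl member the barrier in electronic energy above the separated molecules at ωB97M-V/def2-TZVP//B3LYP-D3(BJ)/def2-SVP in the gas phase goes down by 4.0 kcal/mol, from 5.9 kcal/mol to 1.9 kcal/mol.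

Now the transition states, one member beside the other. The bond to ask about next is the one that closes on the changed atom, C8-C3. How long is it in each member? C8-C3 at the transition state of the methyl member, 2.22 Å, is shorter than that bond at the transition state of the trifluoromethyl member, 2.35 Å. Distance is one measure of a forming bond, and its bond order is another; the bond orders are of Wiberg's kind, in the IAO basis, at B3LYP-D3(BJ)/def2-SVP. How far has this bond come? The share of its change in bond order that C8-C3 has made at the transition state of the trifluoromethyl member, 27%, is smaller than that at the transition state of the methyl member, 36%.

Then the bond at the methylene end, C9-C4. C9-C4 at the transition state of the trifluoromethyl member, 2.45 Å, is shorter than that bond at the transition state of the methyl member, 2.49 Å. In bond order, the share of its change in bond order that C9-C4 has made at the transition state of the methyl member, 25%, and that at the transition state of the trifluoromethyl member, 24%, are about the same.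

Within each member the two forming distances can be set side by side as well. For the methyl member, C8-C3 at the transition state of the methyl member, 2.22 Å, is shorter than C9-C4, 2.49 Å. For the trifluoromethyl member, C8-C3 at the transition state of the trifluoromethyl member, 2.35 Å, is shorter than C9-C4, 2.45 Å. Turning from distance to bond order in that member, at the transition state of the trifluoromethyl member, C8-C3 and C9-C4 are about equally far along. Where on the path do the two saddle points lie? The transition state is early in both members.

What remains is the end of the path. Each step closes the ring, giving `C[C:7](=O)[C@@H:9]1[CH2:4][C@H:3](C)[CH2:8][N:5]1C` from the methyl member and `CC(=O)[C@@H:9]1[CH2:4][C@H:3](C(F)(F)F)[CH2:8][N:5]1C` from the trifluoromethyl member. The reaction energy in electronic energy between the separate, relaxed molecules of the two sides at ωB97M-V/def2-TZVP//B3LYP-D3(BJ)/def2-SVP in the gas phase for the methyl member, -56.9 kcal/mol, is higher than that for the trifluoromethyl member, -58.4 kcal/mol. Does the barrier go along with the C8-C3 distance at the transition state in this pair? In this pair the lower barrier in electronic energy above the separated molecules at ωB97M-V/def2-TZVP//B3LYP-D3(BJ)/def2-SVP in the gas phase goes with the longer C8-C3 distance at the transition state.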